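Look at the board with me, and keep your computer switched off: `COC(=O)[N-:8][N+:7](C)=[CH2:4].CNC(=O)[CH:5]=[CH2:1]>>CNC(=O)[C@H:5]1[CH2:4][N:7](C)[N:8](C(=O)OC)[CH2:1]1`.

The forecaster thought that N8 would be the nucleophilic end of the dipole and that C4 would be the electrophilic iminium carbon. Now read what is drawn, as anyone can.

As drawn, from left to right, this step is a 1,3-dipolar cycloaddition of an azomethine imine to an alkene.

Partner A is `[CH2:4]=[N+:7](C)[N-:8]C(=O)OC`, which bears C4, N7 and N8, and partner B is `[CH2:1]=[CH:5]C(=O)NC`, which bears C1 and C5.

In partner A, C4 is joined to N7 by a double bond, N7 carries a methyl group, and N8 carries the ester group. In partner B, C5 carries the methylcarbamoyl group and C1 is a bare methylene end. Which bonds must change? C4-C5 and N8-C1 form, while C4-N7 and C5-C1 drop to single bonds. The product holds a five-membered ring.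

What did the forecaster make of the alkene? The forecaster reasoned that the amide group on C5 would pull electron density from the alkene and that C1 would be the most electrophilic site. The forecaster expected N8 to attack C1, and it expected N8-C1 to be the more advanced bond at the transition state. It judged that C4-C5 would be the weaker pairing, and it expected that bond to stay noticeably longer. The forecaster assumed that the ester group on N8 would temper its nucleophilicity and that the difference between the two bonds would stay moderate. How high should the climb be? The forecaster argued that a fairly reactive dipole and a small frontier gap would set the height of the climb from the complex. And the look of the transition state? The forecaster reasoned that a strongly exothermic step should have an early transition state, with both forming bonds still long.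

Now open the calculation, and take the geometry. Start with the new carbon-carbon bond. In the optimised structure you find C4-C5 measuring 2.40 Å at the transition state. The forecast of 2.35 Å for C4-C5 came out 0.05 Å too short, which counts as a hit. Next comes the new bond from nitrogen to carbon, and the same structure has N8-C1 measuring 2.09 Å. The forecast of 2.15 Å for N8-C1 came out 0.06 Å too long, which counts as a hit. For scale, look at the closed ring, with C4-C5 measuring 1.57 Å at the product end of the path and N8-C1 measuring 1.47 Å.

Turn now to the bonding: bond orders are Wiberg bond orders in the IAO basis and charges are IAO charges, at B3LYP-D3(BJ)/def2-SVP. You can read a bond order of 0.26 for C4-C5 at the transition state and a bond order of 0.37 for N8-C1. The two bonds drawn double on the left show a bond order of 1.47 for C4-N7 and a bond order of 1.51 for C5-C1. How far along the way to the product is that? C4-C5 stands at 25% of its change in bond order, and N8-C1 stands at 34% of its change in bond order. On average the two forming bonds stand at 29% of their change in bond order, and the calculation assigns a synchronicity of 0.84 at the transition state. The blind forecast that the transition state would be early holds: the transition state is early. Does the path stop anywhere on the way? Along the path the bonds change in one stage.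

That leaves the energy, so here is the convention you need. What follows is electronic energy at ωB97M-V/def2-TZVP on geometries from B3LYP-D3(BJ)/def2-SVP in the gas phase, with each barrier counted from the complex of the two partners, wherever nothing else is named. What does it cost to bring each partner into shape? The electronic distortion energy of partner B at B3LYP-D3(BJ)/def2-SVP in the gas phase, 6.1 kcal/mol, is smaller than that of partner A, 7.4 kcal/mol. What comes back from the contact of the two? The calculation credits an electronic interaction energy of -20.0 kcal/mol between the two distorted partners at the transition state at B3LYP-D3(BJ)/def2-SVP in the gas phase. Where does the path end? It arrives at a -43.0 kcal/mol reaction energy between the minima at the two ends of the path, in electronic energy at ωB97M-V/def2-TZVP//B3LYP-D3(BJ)/def2-SVP in the gas phase. And the climb itself, the number you came for? The calculation reports a barrier of 6.7 kcal/mol above the complex of the two partners, in electronic energy at ωB97M-V/def2-TZVP//B3LYP-D3(BJ)/def2-SVP in the gas phase. The blind forecast of 13.0 kcal/mol for the barrier in electronic energy above the complex of the two partners at ωB97M-V/def2-TZVP//B3LYP-D3(BJ)/def2-SVP in the gas phase came out 6.3 kcal/mol too high.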